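`[CH:5]#[N+:7][CH2-:3].C/[CH:2]=[CH:1]/C=O>>C[C@@H:2]1[CH2:3][N:7]=[CH:5][C@H:1]1C=O`

`CC[C:5]#[N+:7][CH2-:3].C/[CH:2]=[CH:1]/C=O>>CC[C:5]1=[N:7][CH2:3][C@H:2](C)[C@H:1]1C=O`

The two reactions shown share their class: either one, taken from left to right as drawn, is a 1,3-dipolar cycloaddition of a nitrile ylide to an alkene.

The hydrogen member and the ethyl member share one alkene on the left-hand side: C1 carries the aldehyde group, C2 carries a methyl group, and a double bond joins C1 and C2. The other molecule on the left-hand side of each is the nitrile ylide, a chain of C5, N7 and C3 with a carbon-nitrogen triple bond at the C5 end, a positive formal charge on N7 and a negative formal charge on C3. The right-hand side of each is a single molecule, a five-membered ring of C1, C2, C3, N7 and C5. Two bonds are new on that side: C5-C1 forms and C3-C2 forms. C1-C2 drops to a single bond. The carbon-nitrogen triple bond is a double bond in the ring, and both formal charges are gone. The group on C5 is a hydrogen atom in the hydrogen member and an ethyl group in the ethyl member. It sits directly on an atom whose bonds change, on both sides: on the left-hand side at the triple-bonded end of the ylide, on the right-hand side on the ring carbon that carries the double bond to nitrogen and the new bond to C1.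

Reactants and products keep the structures optimised at B3LYP-D3(BJ)/def2-SVP, at whichever level their energy is computed; gas phase and electronic energy are common to the four reaction energies; a reaction energy is, for both members, the difference between the separate, relaxed molecules of the two sides, left-hand side subtracted from right-hand side; lower means further towards the negative; at 1.0 kcal/mol or less apart, two reaction energies are too close to call.

The hydrogen member's reaction energy at M06-2X/def2-TZVP amounts to -67.2 kcal/mol, the ethyl member's to -69.1 kcal/mol, so that the ethyl member lies 1.9 kcal/mol lower.

At ωB97M-V/def2-TZVP the reaction energy of the hydrogen member is -70.7 kcal/mol and that of the ethyl member -73.2 kcal/mol: a difference of 2.5 kcal/mol, and the ethyl member lies lower.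

The difference, the ethyl member's reaction energy less the hydrogen member's, is what a formal exchange would cost or give: the ethyl member's reaction forwards together with the hydrogen member's backwards.

The step from M06-2X/def2-TZVP to ωB97M-V/def2-TZVP changes the reaction energy of the hydrogen member by -3.5 kcal/mol and that of the ethyl member by -4.1 kcal/mol: the difference goes from -1.9 kcal/mol to -2.5 kcal/mol, a change of 0.6 kcal/mol.

Within the class (149 counted pairs from 176 reactions), signs aside, the median is 3.7 kcal/mol for a reaction energy's shift and 0.2 kcal/mol for a difference's change, and 0.4 kcal/mol bounds the change in eight pairs out of ten; a lower member can be named at M06-2X/def2-TZVP in 107 pairs: at ωB97M-V/def2-TZVP the same member is lower in 103, the other in none, and the call is too close in 4; this pair was itself counted.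

Looking ahead to the next pair of this class, carry the difference at M06-2X/def2-TZVP over unchanged; eight times out of ten the difference at ωB97M-V/def2-TZVP lies within 0.4 kcal/mol of that; the lower member stays the lower in 103 of 107 pairs that can be ranked; for a single reaction energy the median shift is 3.7 kcal/mol, two times the difference's 0.2 kcal/mol or more; what is measured is the change of level, not the error of either level.

For this pair the rule is off by 0.6 kcal/mol, a miss outside the 0.4 kcal/mol that covers eight pairs in ten; the ranking is the same both times: the ethyl member lies lower at M06-2X/def2-TZVP and at ωB97M-V/def2-TZVP.

How often such an estimate holds was counted on some computed cases of the class; for further cases it may hold less often.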